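The frontier orbital energies of the two reacting molecules are the entry to the step `CC(=O)[C:2]#[N+:8][N-:9]C.C1CC[C:5](=[O:6])C1>>CC(=O)[C:2]1=[N:8][N:9](C)[C:5]2(CCCC2)[O:6]1`. Here partner A is `C[N-:9][N+:8]#[C:2]C(C)=O`, which bears C2, N8 and N9, and partner B is `[O:6]=[C:5]1CCCC1`, which bears C5 and O6. Partner A has the HOMO of partner A at -6.5 eV at B3LYP-D3(BJ)/def2-SVP and the LUMO of partner A at -1.5 eV at B3LYP-D3(BJ)/def2-SVP. Partner B has the HOMO of partner B at -6.6 eV at B3LYP-D3(BJ)/def2-SVP and the LUMO of partner B at -0.6 eV at B3LYP-D3(BJ)/def2-SVP. Which pairing of a filled orbital with an empty one has the narrower gap? In the calculation, the gap from the HOMO of partner A to the LUMO of partner B at B3LYP-D3(BJ)/def2-SVP, 5.9 eV, is larger than the gap from the HOMO of partner B to the LUMO of partner A at B3LYP-D3(BJ)/def2-SVP, 5.1 eV.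

As drawn, from left to right, this step is a 1,3-dipolar cycloaddition of a nitrile imine to a carbonyl group.

The drawn structures show what has to happen. In partner A, C2 carries an acetyl group and is triply bonded to N8, which bears a formal positive charge, while N9 bears a formal negative charge and a methyl group. In partner B, C5 is the carbonyl carbon of a five-membered ring, flanked by two ring methylene groups, and O6 is doubly bonded to it. Two bonds must form, C2-O6 and N9-C5, and they close a new five-membered ring made up of C2, N8, N9, C5 and O6, with C5 as the spiro centre. The triple bond C2-N8 becomes a double bond in the product, and O6-C5 drops to a single bond. How far have the two new bonds come at the saddle point, and does any intermediate lie on the way?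

By bond order is meant the Wiberg bond order in the IAO basis, by charge the IAO charge, at B3LYP-D3(BJ)/def2-SVP. The optimised saddle point, with a single imaginary frequency of 316i cm-1, has C2-O6 at 1.97 Å and N9-C5 at 2.28 Å at the transition state. The corresponding product structure has a C2-O6 distance of 1.38 Å at the product end of the path and an N9-C5 distance of 1.48 Å. In terms of bonding, the bond order of C2-O6 at the transition state, 0.30, is larger than that of N9-C5, 0.23. Of the bonds already present in the partners, the saddle point has a C2-N8 bond order of 1.93 at the transition state, an O6-C5 bond order of 1.58 and an N9-N8 bond order of 1.45. Measured against both ends of the path, C2-O6 has made 30% of its change in bond order, and N9-C5 has made 24% of its change in bond order. Accordingly, on average the two forming bonds stand at 27% of their change in bond order, and the saddle point is early. As for intermediates, the path has a single stage.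

What happens to the charge on the two carbon atoms that are being bonded? The path starts with a charge of -0.07 e on C2 at the reactant end of the path, and the saddle point has a charge of 0.09 e on C2 at the transition state. For the carbonyl carbon, the path starts with a charge of 0.40 e on C5 at the reactant end of the path, and the saddle point has a charge of 0.38 e on C5 at the transition state.

How high is the climb to this point, and where does the step end? The setting, unless another is named: free energy (harmonic, 1 M), ωB97M-V/def2-TZVP//B3LYP-D3(BJ)/def2-SVP, the gas phase, with a barrier measured from the complex of the two partners. The calculation gives an 18.2 kcal/mol barrier in free energy (harmonic, 1 M) above the complex of the two partners at ωB97M-V/def2-TZVP//B3LYP-D3(BJ)/def2-SVP in the gas phase. The step closes with a reaction energy that comes to -34.7 kcal/mol in free energy (harmonic, 1 M) between the minima at the two ends of the path at ωB97M-V/def2-TZVP//B3LYP-D3(BJ)/def2-SVP in the gas phase.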